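At the reactant end of the path stands one molecule, `C/[N:9]=[CH:3]/[N:7](C)[CH:1](N)[CH3:8]`. Its atom N7 carries a methyl group and links two fragments. On one side lies C3, which is doubly bonded to N9, itself bearing a methyl group. On the other side lies C1, which holds an amino group and the methyl carbon C8. One hydrogen of that methyl group is H8. The products are `N[CH:1]=[CH2:8]` and `C[NH:9]/[CH:3]=[N:7]/C`, and the whole change is written as `C/[N:9]=[CH:3]/[N:7](C)[CH:1](N)[CH3:8]>>N[CH:1]=[CH2:8].C[NH:9]/[CH:3]=[N:7]/C`.

Reading the two sides against each other gives the list of events. The bond C1-N7 breaks, and with it the molecule parts into two fragments. The bond C8-H8 breaks, and the bond N9-H8 forms, so that the hydrogen ends on the nitrogen at the other end of the chain. In the drawn structures C1-C8 rises to a double bond, N7-C3 rises to a double bond, and C3-N9 drops to a single bond. The reacting atoms H8, C8, C1, N7, C3 and N9 form a ring of six atoms at the transition state.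

Several matters are left open by the drawing. Where along the path does the transition state lie? How far has each of the three bonds come there? Does the path pass through one stage or several? How high is the barrier?

Two conventions are needed for what comes next. For the energies, barriers are counted from the minimum at the reactant end of the path; unless something else is named they are given in electronic energy, in the gas phase, at B3LYP-D3(BJ)/def2-SVP. For the bonds, bond orders are Wiberg bond orders in the IAO basis.

The place to start is the beginning of the stretch, with attention on the distance from H8 to N9 and on the length of the bond that holds the fragments: at 1% of the stretch of the path in which the bonds change the electronic energy at B3LYP-D3(BJ)/def2-SVP in the gas phase is 19.7 kcal/mol above the minimum at the reactant end of the path, with N9-H8 at 1.96 Å (bond order 0.05), C8-H8 at 1.09 Å (0.90), C1-N7 at 1.60 Å (0.87).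

As for the shape of the route onward, the path has a single stage. On the location of the saddle point, the transition state lies at 69% of the stretch of the path in which the bonds change, and judged by how far the bond changes have come, the transition state is central. The state of the three bonds there can be inspected directly: at 69% of the stretch of the path in which the bonds change the electronic energy at B3LYP-D3(BJ)/def2-SVP in the gas phase is 44.7 kcal/mol above the minimum at the reactant end of the path, with N9-H8 at 1.40 Å (bond order 0.36), C8-H8 at 1.30 Å (0.53), C1-N7 at 2.26 Å (0.26). On the relative progress of the two breaking bonds, at the transition state, C1-N7 is further along than C8-H8.

The progress of each bond has its own marker on the path. For the bond between the fragments, C1-N7 reaches half of its change at 52% of the stretch of the path in which the bonds change. For the hydrogen, C8-H8 reaches half of its change at 71% of that stretch, and N9-H8 reaches half of its change at 71% of that stretch.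

The height of the saddle point is the remaining question. The path's own level yields a barrier in electronic energy above the minimum at the reactant end of the path at B3LYP-D3(BJ)/def2-SVP in the gas phase that comes to 44.7 kcal/mol. A second energy evaluation on the same geometries yields a barrier in electronic energy above the minimum at the reactant end of the path at ωB97M-V/def2-TZVP//B3LYP-D3(BJ)/def2-SVP in the gas phase that comes to 50.4 kcal/mol.

What is left to look at is the product end of the stretch, where H8 sits on its new partner and the fragments stand apart: at 99% of the stretch of the path in which the bonds change the electronic energy at B3LYP-D3(BJ)/def2-SVP in the gas phase is 28.2 kcal/mol above the minimum at the reactant end of the path, with N9-H8 at 1.03 Å (bond order 0.82), C8-H8 at 1.90 Å (0.07), C1-N7 at 2.43 Å (0.06).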